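Groups on and next to the reacting atoms, straight off the drawing: `C[c:9]1[cH:5][cH:4]c(=O)o[cH:2]1.c1csc([C:8]#[CH:3])c1>>C[C:9]1=[CH:5][C@@H:4]2C(=O)O[C@H:2]1[CH:3]=[C:8]2c1cccs1`. The step drawn here, read from left to right, is a Diels-Alder reaction of a 2-pyrone with an alkyne.

In the pyrone `C[c:9]1[cH:5][cH:4]c(=O)o[cH:2]1`, C2 carries one hydrogen and is bonded to the ring oxygen, the oxygen of the ester group built into the ring. C4 also carries one hydrogen, and its neighbour outside the labelled set is the carbonyl carbon of that ester group. C9 carries the methyl group and sits between C2 and C5; C5 carries one hydrogen and has C4 as its other ring neighbour. So the two ends of the reacting stretch, C2 and C4, each have an atom of the ester group beside them, and the methyl group stands on an inner atom, one bond away from C2. In the alkyne `c1csc([C:8]#[CH:3])c1`, C3 is the terminal carbon and bears one hydrogen, while C8 bears the thiophene ring, joined through the ring carbon next to sulfur.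

Two bonds form: C4-C8 and C2-C3. C8, with its thiophene ring, ends up on C4, and C3 ends up on C2. Within the pyrone, C5-C9 rises to a double bond, C4-C5 drops to a single bond, and C9-C2 drops to a single bond. C8-C3 drops from a triple to a double bond.

New in the product `C[C:9]1=[CH:5][C@@H:4]2C(=O)O[C@H:2]1[CH:3]=[C:8]2c1cccs1` are the two carbon-carbon bonds that make C4 and C2 bridgeheads, each still with its hydrogen, joined by three bridges of two atoms each: C5-C9, with the methyl group on C9; C8-C3, with the thiophene ring on C8; and the ester group.

The geometries come from B3LYP-D3(BJ)/def2-SVP; the barriers, electronic energies in the gas phase, count from the separated molecules. The barrier of this step: 24.3 kcal/mol at M06-2X/def2-TZVP; 24.9 kcal/mol at ωB97M-V/def2-TZVP; the move, +0.6 kcal/mol. For that change the class's median is -0.6 kcal/mol over 30 steps computed alike; eight of ten lie between -1.0 kcal/mol and -0.2 kcal/mol; this step lies over the upper end of that span. A next step of this class computed alike: its barrier at M06-2X/def2-TZVP plus the class's median, give or take 0.4 kcal/mol, is what to expect at ωB97M-V/def2-TZVP: it held in eight of ten or more of these steps. This step's own sum, 23.7 kcal/mol, misses its barrier at ωB97M-V/def2-TZVP by 1.2 kcal/mol: more than the allowance; without the median added the miss is 0.6 kcal/mol; this step is itself among the 30 steps counted.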